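Start with the drawing and read the groups off it: `C1CC1[N+:9](=[CH2:7])[O-:3].C/[N:6]=[CH:8]/CC(F)F>>C[N:6]1[O:3][N:9](C2CC2)[CH2:7][C@H:8]1CC(F)F`. On the left-hand molecule, a three-membered carbon ring sits on N9, which carries a formal positive charge. O3 sits on that same nitrogen with a formal negative charge, and C7 is a methylene end. On the other molecule, a methyl group sits on N6, while C8 bears one hydrogen and a methylene that leads on to a difluoromethyl end.

As drawn, from left to right, this step is a 1,3-dipolar cycloaddition of a nitrone to an imine. This way round is one of two ways in which these two partners could add; calculation alone does not settle which way such partners take in an experiment.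

Here are the names you need for the two molecules: partner A is `[CH2:7]=[N+:9]([O-:3])C1CC1`, which bears O3, C7 and N9, and partner B is `C/[N:6]=[CH:8]/CC(F)F`, which bears N6 and C8. What has to happen? C7-C8 forms and O3-N6 forms, so a ring closes. The product ring has five atoms: N6, O3, N9, C7 and C8. C7-N9 drops to a single bond, and so does C8-N6. That leaves you with open questions. Do the two new bonds grow in step, or does one run ahead? And how high is the climb?

Go to the transition state, where the optimised structure has lengths of 1.81 Å for C7-C8 and 2.25 Å for O3-N6 at the transition state. Compare the finished ring, which has C7-C8 at 1.55 Å at the product end of the path and O3-N6 at 1.47 Å. The bond orders are of Wiberg's kind, in the IAO basis and the charges are IAO charges, at B3LYP-D3(BJ)/def2-SVP. In those terms, how far has each new bond come? C7-C8 stands at 65% of its change in bond order at the transition state, and O3-N6 stands at 35% of its change in bond order. What about the sequence? Along the path C7-C8 changes before O3-N6. Does the path pause anywhere on the way? The path has a single stage, and the transition state is central. Now look at the motion across the saddle point, which has a single imaginary frequency of 339i cm-1. There, of the stretching of the two forming bonds in the imaginary mode, C7-C8 makes up 69%.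

Does charge shift at the oxygen? You find O3 with a charge of -0.53 e at the reactant end of the path and O3 with a charge of -0.37 e at the transition state.

Now for the height. The setting, unless another is named: electronic energy, ωB97M-V/def2-TZVP//B3LYP-D3(BJ)/def2-SVP, the gas phase, with a barrier measured from the separated molecules. This step's numbers are for its endo transition state. The calculation gives a barrier that comes to 27.5 kcal/mol above the separated molecules, in electronic energy at ωB97M-V/def2-TZVP//B3LYP-D3(BJ)/def2-SVP in the gas phase. What does it cost to bend each partner into shape, and what comes back when they meet? The 18.9 kcal/mol of electronic energy to distort partner A, the 23.2 kcal/mol of electronic energy to distort partner B and the electronic interaction energy of -23.0 kcal/mol between them add up to the barrier of 19.1 kcal/mol in electronic energy above the separated molecules at B3LYP-D3(BJ)/def2-SVP in the gas phase. And where does the step end? It closes with a -3.0 kcal/mol reaction energy between the separate, relaxed molecules of the two sides, in electronic energy at ωB97M-V/def2-TZVP//B3LYP-D3(BJ)/def2-SVP in the gas phase.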